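`[N-:8]=[N+:3]=[O:6].C[C:1](C)=[CH:7]OC(F)(F)F>>C[C:1]1(C)[N:8]=[N:3][O:6][C@H:7]1OC(F)(F)F`

`[N-:8]=[N+:3]=[O:6].COC[CH:7]=[C:1](C)C>>COC[C@@H:7]1[O:6][N:3]=[N:8][C:1]1(C)C`

The two reactions drawn here belong to one class: read from left to right, each is a 1,3-dipolar cycloaddition of nitrous oxide to an alkene.

The single change between the two structures is the group on C7, an atom that gains a bond in the reaction: a trifluoromethoxy group in the trifluoromethoxy member, a methoxymethyl group in the methoxymethyl member. In the trifluoromethoxy member an oxygen atom of the group is bonded directly to C7, and that oxygen carries a carbon with three fluorine atoms. In the methoxymethyl member a methylene carbon is bonded to C7, and an oxygen atom links it to a methyl group. Everything else is common to the two reactions. Nitrous oxide is a chain of three atoms, N8, N3 and O6, drawn with a positive formal charge on N3 and a negative one on N8. The alkene has a double bond C7-C1; C1 bears two methyl groups, and C7 bears one hydrogen besides the varied group. Two bonds form, O6-C7 and N8-C1, and no atom leaves. C7-C1 drops to a single bond, and O6-N3 drops to a single bond. Each product is a five-membered ring of C1, N8, N3, O6 and C7, with a double bond between N8 and N3.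

Gaps of 1.0 kcal/mol or less are left uncalled; the two barriers have the same kind of zero: the separated molecules; one set of geometries, from B3LYP-D3(BJ)/def2-SVP, serves both kinds of energy, and the harmonic frequencies come from there too; the numbers compared are barriers at B3LYP-D3(BJ)/def2-SVP in the gas phase; for the free energies every molecule counts as an ideal gas at 1 atm and 298.15 K; at the saddle point the two molecules move as one: of two molecules' translation and rotation only one molecule's is left, and the free energy counts that loss where the electronic energy does not. For the trifluoromethoxy member the barrier in electronic energy is 25.5 kcal/mol, for the methoxymethyl member it is 23.5 kcal/mol, a gap of 2.0 kcal/mol with the methoxymethyl member as the lower. In free energy one finds a barrier of 37.5 kcal/mol for the trifluoromethoxy member and of 36.1 kcal/mol for the methoxymethyl member; the gap is 1.4 kcal/mol, and the lower barrier is the methoxymethyl member's. The barriers move by +12.0 kcal/mol for the trifluoromethoxy member and by +12.6 kcal/mol for the methoxymethyl member between electronic energy and free energy; the gap, the methoxymethyl member's barrier less the trifluoromethoxy member's, goes from -2.0 kcal/mol to -1.4 kcal/mol: a move of 0.6 kcal/mol. Over 214 counted pairs, made of 201 reactions of this class, a gap moves by 0.3 kcal/mol in the median where a barrier moves by 12.1 kcal/mol (sizes alone), and by 0.7 kcal/mol or less in eight pairs of ten; among the 120 pairs with a called gap in electronic energy the order is the same in free energy for 103, the other way round for none and too close to call for 17; this pair is one of those counted. As for a further pair of this class, carry the gap over from electronic energy to free energy unchanged and allow 0.7 kcal/mol, which covers eight cases of ten; a single barrier is another matter: its median move, 12.1 kcal/mol, is at least twice the gap's, 0.3 kcal/mol; what is counted is what the change of the kind of energy does to a pair's gap, not the error of the harmonic treatment. The gap of this pair moves by 0.6 kcal/mol, which lies within the 0.7 kcal/mol that covers eight cases of ten; the pair's order holds: the methoxymethyl member has the lower barrier in electronic energy and in free energy.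

How often such an estimate holds was counted on some computed cases of the class; for further cases it may hold less often.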